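In `C/[N+:7]([CH2-:2])=[CH:8]/c1ccc([N+](=O)[O-])cc1` the carbon C2 is a bare methylene end bonded to N7 and bears the formal negative charge. The carbon C8, double-bonded to N7, carries a hydrogen and a nitrophenyl group, and N7 itself bears a methyl group and the formal positive charge. The partner `C[C:5]#[C:3]Br` has a triple bond between C3 and C5; C3 bears the bromine and C5 bears a methyl group. Two new carbon-carbon bonds must join the ends C2 and C8 to the two alkyne carbons, and the atoms can pair in two ways. One way is drawn as `C/[N+:7]([CH2-:2])=[CH:8]/c1ccc([N+](=O)[O-])cc1.C[C:5]#[C:3]Br>>C[N:7]1[CH2:2][C:5](C)=[C:3](Br)[C@@H:8]1c1ccc([N+](=O)[O-])cc1`: C8-C3 and C2-C5 form, on the path called bromo-bearing carbon at substituted carbon, and the product is `CC1=C(Br)[C@H](c2ccc([N+](=O)[O-])cc2)N(C)C1`. The other way is drawn as `C/[N+:7]([CH2-:2])=[CH:8]/c1ccc([N+](=O)[O-])cc1.C[C:5]#[C:3]Br>>C[N:7]1[CH2:2][C:3](Br)=[C:5](C)[C@H:8]1c1ccc([N+](=O)[O-])cc1`: C8-C5 and C2-C3 form, on the path called bromo-bearing carbon at unsubstituted carbon, and the product is `C[C:5]1=[C:3](Br)[CH2:2][N:7](C)[C@@H:8]1c1ccc([N+](=O)[O-])cc1`. Either product holds a five-membered ring. In the former the bromine stands on the ring carbon next to the aryl-bearing carbon, and in the latter on the ring carbon next to the ring methylene. C3-C5 is drawn triple in the alkyne and double in both products, and N7-C8 goes from double to single on both paths.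

The forecaster reasoned that the nitrophenyl group would spread negative charge away from C8 and leave C2 as the more nucleophilic end. It reasoned that the methyl group on C5 and the bromine on C3 would make C3 the more electrophilic alkyne carbon. The forecaster expected that matching these ends would pair C2 with C3 and C8 with C5. The forecaster expected that the bromo-bearing carbon at unsubstituted carbon path would have the lower barrier. Here the level is ωB97M-V/def2-TZVP//B3LYP-D3(BJ)/def2-SVP in the gas phase, energies are told in electronic energy and a barrier is measured from the separated molecules, save where something else is named. The blind forecast that the bromo-bearing carbon at unsubstituted carbon path would have the lower barrier does not hold: the barrier in electronic energy above the separated molecules at ωB97M-V/def2-TZVP//B3LYP-D3(BJ)/def2-SVP in the gas phase on the bromo-bearing carbon at substituted carbon path, 3.2 kcal/mol, and that on the bromo-bearing carbon at unsubstituted carbon path, 2.9 kcal/mol, are about the same.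

The next thing to look at is the pair of forming bonds at each saddle point. Bond orders are Wiberg bond orders in the IAO basis, at B3LYP-D3(BJ)/def2-SVP. Of the two new bonds on the path that joins C8 to C3, C8-C3 at the transition state of the bromo-bearing carbon at substituted carbon path, 2.56 Å, is longer than C2-C5, 2.44 Å. Their bond orders tell how far each has come: C8-C3 has covered 17% of the way to its product bond order at the transition state of the bromo-bearing carbon at substituted carbon path, and C2-C5 has covered 21% of the way to its product bond order. Read side by side, C2-C5 and C8-C3 are about equally far along at the transition state of the bromo-bearing carbon at substituted carbon path. The rival path joins the same ends to the opposite alkyne carbons, and there C2-C3 at the transition state of the bromo-bearing carbon at unsubstituted carbon path, 2.33 Å, is shorter than C8-C5, 2.76 Å. The bond orders of this pair come next: C8-C5 has covered 14% of the way to its product bond order at the transition state of the bromo-bearing carbon at unsubstituted carbon path, and C2-C3 has covered 24% of the way to its product bond order. For the position of the saddle points along the reaction, the transition state is early in both paths.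

Now the two barriers go side by side: the barrier in electronic energy above the separated molecules at ωB97M-V/def2-TZVP//B3LYP-D3(BJ)/def2-SVP in the gas phase of the bromo-bearing carbon at unsubstituted carbon path and that of the bromo-bearing carbon at substituted carbon path lie 0.3 kcal/mol apart, which counts as about the same. On these numbers, the bromo-bearing carbon at unsubstituted carbon path and the bromo-bearing carbon at substituted carbon path lie too close to name a winner. Turning to the product side, the reaction energy in electronic energy between the separate, relaxed molecules of the two sides at ωB97M-V/def2-TZVP//B3LYP-D3(BJ)/def2-SVP in the gas phase on the bromo-bearing carbon at substituted carbon path, -90.0 kcal/mol, and that on the bromo-bearing carbon at unsubstituted carbon path, -90.3 kcal/mol, are about the same. The functional and basis set of the geometries give a second pair of barriers, and here the barrier in electronic energy above the separated molecules at B3LYP-D3(BJ)/def2-SVP in the gas phase on the bromo-bearing carbon at substituted carbon path, 1.0 kcal/mol, and that on the bromo-bearing carbon at unsubstituted carbon path, 0.0 kcal/mol, are about the same.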